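`C/[CH:8]=[CH:7]/[CH2:4][CH2:2]/[CH:1]=[CH:3]/C(N)=O>>C[C@@H:8]([CH:7]=[CH2:4])[C@@H:3](C(N)=O)[CH:1]=[CH2:2]`

`CC(=O)N/[CH:3]=[CH:1]/[CH2:2][CH2:4]/[CH:7]=[CH:8]/C>>CC(=O)N[C@@H:3]([C@H:8](C)[CH:7]=[CH2:4])[CH:1]=[CH2:2]`

Taken from left to right as drawn, the one reaction is a Cope rearrangement and so is the other.

The single change between the two structures lies on C3: the carbamoyl member carries a carbamoyl group there, bound through its carbonyl carbon, and the acetamido member carries an acetamido group, bound through its nitrogen. On the left-hand side of each reaction stands an open-chain diene, whose double bonds C8-C7 and C1-C3 are linked through the two methylene carbons C4 and C2; C8 bears a methyl group. On the right-hand side stands an isomer of it, with C3 and C8 as neighbouring saturated carbons, each bearing a vinyl group: C1 and C2 make up the one on C3, C7 and C4 the one on C8. In both members the right-hand side has the bond C8-C3, which the left-hand side lacks, and the bond C4-C2 is gone. C7-C4 and C2-C1 rise to double bonds; C8-C7 and C1-C3 drop to single bonds. The changed group sits on an atom whose bonds change, on both sides: on the left-hand side C3 is a doubly bonded carbon, and on the right-hand side C3 is one end of the new bond C8-C3.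

The same structures, those optimised at B3LYP-D3(BJ)/def2-SVP, are used at both levels; lower means more negative or less positive, and a lower member is named only where the two differ by more than 1.0 kcal/mol; only the level changes; the reaction energies stay electronic and in the gas phase; either member's reaction energy is a difference between the reactant and the product, each at its lowest located minimum: right-hand side less left-hand side. The carbamoyl member has a reaction energy of 8.8 kcal/mol at B3LYP/def2-SVP, the acetamido member one of 7.8 kcal/mol; with a difference of 1.0 kcal/mol no lower member is named. At B3LYP-D3(BJ)/def2-SVP the reaction energy of the carbamoyl member is 4.8 kcal/mol and that of the acetamido member 6.0 kcal/mol: the carbamoyl member is lower in reaction energy by 1.2 kcal/mol. Run the acetamido member's reaction forwards and the carbamoyl member's backwards, on paper: the energy of that exchange is the acetamido member's reaction energy less the carbamoyl member's. On going from B3LYP/def2-SVP to B3LYP-D3(BJ)/def2-SVP the reaction energy of the carbamoyl member shifts by -4.0 kcal/mol, the one of the acetamido member by -1.8 kcal/mol; the difference reads -1.0 kcal/mol at B3LYP/def2-SVP and +1.2 kcal/mol at B3LYP-D3(BJ)/def2-SVP and so changes by 2.2 kcal/mol. In this class, where 249 pairs of 192 reactions are counted, a pair's difference changes by a median of 0.9 kcal/mol, against 1.2 kcal/mol for a reaction energy alone, both as sizes; in eight pairs out of ten the change is 1.7 kcal/mol or less; for the 201 pairs that can be ranked at B3LYP/def2-SVP, the ranking at B3LYP-D3(BJ)/def2-SVP is the same in 160, reversed in 2 and too close to call in 39; this pair was itself counted. If the pair is a new one of this class, the difference at B3LYP/def2-SVP serves as the estimate at B3LYP-D3(BJ)/def2-SVP, to within 1.7 kcal/mol eight times out of ten; in 160 of the 201 ranked pairs the lower member stays the same; one reaction energy alone shifts by 1.2 kcal/mol in the median, more than the 0.9 kcal/mol of a difference but short of double; whether either level is right in itself, these counts do not say. This pair's own difference changes by 2.2 kcal/mol between the two settings, outside the rule's 1.7 kcal/mol; and a ranking is possible at B3LYP-D3(BJ)/def2-SVP (the carbamoyl member lower) but not at B3LYP/def2-SVP.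

How often such an estimate holds was counted on some computed cases of the class; for further cases it may hold less often.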